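Which bonds have to be made here, and which have to give way? Take the reaction as drawn, `[CH:3]#[N+:9][CH2-:1].COC[N:7]=[C:8](C)C>>COC[N:7]1[CH2:1][N:9]=[CH:3][C:8]1(C)C`, and read it atom by atom. Two bonds form: C3-C8 and C1-N7. C8-N7 drops to a single bond from the double bond drawn in the starting molecule. Is a bond lost outright? You will find every atom still joined to its old neighbours, and C3, C1, N7 and C8 each take on one new neighbour.

The step drawn here, read from left to right, is a 1,3-dipolar cycloaddition of a nitrile ylide to an imine.

Now look at the two molecules one at a time. In `[CH:3]#[N+:9][CH2-:1]` you have a chain of three heavy atoms. C3 carries one hydrogen and is triply bonded to N9, which bears the formal positive charge. N9 is joined on its other side to C1, a methylene end with the formal negative charge. The two charges cancel, so the molecule is neutral overall. What stands on the two end carbons? Hydrogen alone: one on C3 and two on C1.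

Turn to `COC[N:7]=[C:8](C)C`. C8 carries two methyl groups, and these are its only substituents besides the double bond to N7. N7 carries a methoxymethyl group: a methylene joined to N7, then an oxygen, then a methyl group. N7 has no hydrogen, and neither has C8.

Which end meets which? C3 goes to C8 and C1 goes to N7, so the two end carbons of the chain are joined to the two atoms of the old double bond.

What comes out is `COC[N:7]1[CH2:1][N:9]=[CH:3][C:8]1(C)C`. Count round it: N7, C1, N9, C3, C8 and back to N7, a five-membered ring. C1 is now a methylene between N7 and N9. C3 keeps its hydrogen, is doubly bonded to N9 and singly bonded to C8. C8 keeps its two methyl groups, so its four neighbours are three carbons and N7. N7 has three single bonds, to C1, to C8 and to the methylene of its substituent. N9 and C1 are drawn neutral in the product, and the methoxymethyl group stays on N7.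

A bond's progress is the share made of its change in Wiberg bond order from end to end of the path; the energies, electronic, in the gas phase, at B3LYP-D3(BJ)/def2-SVP, count from the complex of the two partners. This step's barrier is 11.7 kcal/mol and its reaction energy -52.4 kcal/mol. The saddle point in numbers: C3-C8 2.30 Å (bond order 0.28) and C1-N7 2.28 Å (bond order 0.26). On the mean the two forming bonds have come 27% of their way at the saddle point; the 31 steps of its class computed alike show a median of 26%, eight of ten between 25% and 27%: this step lies at the upper edge of that span, within a point of its end. Of these steps the half with a reaction energy of -57.1 kcal/mol or under has its saddle points at a median of 26%, the other half at 27%: within a point of each other: in this class the two halves do not part; this step is of the less downhill half. Its class beside two others computed alike, in the order of their median reaction energies; each gives that median and the median of how far the bonds have come at the saddle points: this step's class, 31 steps: -57.1 kcal/mol, 26%; a [2+2] cycloaddition of two ketenes to a cyclobutane-1,3-dione, 68 steps: -27.8 kcal/mol, 39%; a loss of dinitrogen from a 2,5-disubstituted tetrazole to a nitrile imine, 256 steps: +19.1 kcal/mol, 68%. Eight of ten or more of the steps of this step's class keep within one point of its median; allow for as much on a next step of the class.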